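The discussion of this case begins with what a forecaster had before it: the structures of both sides, the list of bonds that change, the level, the medium and the question asked. It had no energy, no distance and no bond order from the calculation, and whatever it said about the saddle point had to come from the drawings alone. The step as drawn is `C[C:3]1(C)[C:7](=O)[CH:5]=[C:4]1CC#N>>C[C:3](C)=[C:4](CC#N)[CH:5]=[C:7]=O`. The step drawn here, read from left to right, is an electrocyclic ring opening of a cyclobutenone to a vinylketene.

The drawings carry a good deal of information. The reactant is built on a four-membered ring that contains a carbonyl group. Within that ring, C7 bears the carbonyl oxygen and C3 bears two methyl groups. C4 bears the cyanomethyl group, and C5 bears a hydrogen and is double-bonded to C4. On the product side the ring is gone and the carbonyl carbon has become the central carbon of a ketene. Reading across the arrow, C7-C3 breaks. C4-C3 rises to a double bond, C7-C5 rises to a double bond, and C5-C4 drops to a single bond. The only connection lost is thus the one between the carbonyl carbon and the carbon with the two methyl groups, and no new connection between atoms appears.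

From there the forecaster had to reason toward an energy and a geometry. The forecaster reasoned that the small ring would reward the stretching of C7-C3 from the start. It argued that the two methyl groups on C3 would release electrons toward the breaking bond, and that they would make the emerging double bond at C3 tetrasubstituted. The forecaster also thought, mistakenly, that these methyl groups would rotate outward with no penalty for that motion; since both sit on C3, one must in fact turn inward as the other turns outward. The forecaster assumed that the cyanomethyl group on C4 would have only a small influence on the reacting framework, the nitrile being one carbon removed from it. The forecaster concluded that the barrier would lie below that of the unsubstituted ring. It concluded with a single value for that barrier and a single value for the C7-C3 distance at the transition state. The forecaster pictured that transition state as sitting roughly midway along the bond-breaking coordinate.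

The calculation can now be taken up. Barriers are counted from the reactant at its lowest located minimum; unless something else is named they are given in electronic energy with zero-point energy, in the gas phase, at PBE0-D3(BJ)/def2-TZVP//B3LYP-D3(BJ)/def2-SVP. For the two sides of the step, the calculation returns a 0.2 kcal/mol reaction energy in electronic energy with zero-point energy between the separate, relaxed molecules of the two sides at PBE0-D3(BJ)/def2-TZVP//B3LYP-D3(BJ)/def2-SVP in the gas phase. The response of the climb to its surroundings comes next. Going from the gas phase to a conductor-like polarizable continuum model of toluene at B3LYP-D3(BJ)/def2-SVP, in electronic energy, raises the barrier, counted from the reactant at its lowest located minimum, by 1.1 kcal/mol. Going from the gas phase to a conductor-like polarizable continuum model of acetonitrile at B3LYP-D3(BJ)/def2-SVP, in electronic energy, raises the barrier, counted from the reactant at its lowest located minimum, by 2.1 kcal/mol. A second pair comes next. Going from the gas phase to the SMD (solvation model based on density) continuum model of toluene at B3LYP-D3(BJ)/def2-SVP, in electronic energy, raises the barrier, counted from the reactant at its lowest located minimum, by 1.3 kcal/mol. Going from the gas phase to the SMD (solvation model based on density) continuum model of acetonitrile at B3LYP-D3(BJ)/def2-SVP, in electronic energy, raises the barrier, counted from the reactant at its lowest located minimum, by 2.3 kcal/mol.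

The height of the climb in the isolated molecule is the central energetic question, and five treatments of the same optimised geometries address it. The barrier in electronic energy with zero-point energy above the reactant at its lowest located minimum in the gas phase, always with the saddle point and the minima on both sides as optimised at B3LYP-D3(BJ)/def2-SVP, comes to 26.5 kcal/mol at B3LYP-D3(BJ)/def2-SVP, 29.2 kcal/mol at M06-2X/def2-TZVP, 30.2 kcal/mol at ωB97M-V/def2-TZVP, 30.8 kcal/mol at ωB97X-D/def2-TZVP and 28.0 kcal/mol at PBE0-D3(BJ)/def2-TZVP. On the height of the climb, the blind forecast of 28.0 kcal/mol for the barrier in electronic energy with zero-point energy above the reactant at its lowest located minimum at PBE0-D3(BJ)/def2-TZVP//B3LYP-D3(BJ)/def2-SVP in the gas phase came out exactly right, which counts as a hit.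

Attention then moves to the saddle point itself. The optimised structure has a single imaginary frequency of 491i cm-1, and the path has a single stage. The distance to inspect comes next. The path has C7-C3 at 1.58 Å at the reactant end of the path and C7-C3 at 2.12 Å at the transition state. The forecast of 2.15 Å for C7-C3 came out 0.03 Å too long, which counts as a hit.

A distance alone leaves open how far each bond has changed, and that needs a measure of its own. For that purpose, bond orders are Wiberg bond orders in the IAO basis and charges are IAO charges, at B3LYP-D3(BJ)/def2-SVP. The ring bond under scrutiny appears as C7-C3 with a bond order of 0.39 at the transition state, and C7-C3 has made 59% of its change in bond order. The remaining bonds of the carbon framework appear as C7-C5 with a bond order of 1.34, C4-C3 with a bond order of 1.30 and C5-C4 with a bond order of 1.39. The blind forecast that the transition state would be central holds: this is a central transition state.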